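The bonds that have to be broken in `COC(=O)[C:2]1=[C:3](OC(C)C)[O:6][C:8](=[O:4])[C:9]1=[O:10]>>COC(=O)[C:2]([C:3](OC(C)C)=[O:6])=[C:9]=[O:10].[C-:8]#[O+:4]` are O6-C8 and C8-C9; none has to be made between atoms that start apart. As drawn, from left to right, this step is a loss of carbon monoxide from a furan-2,3-dione to an alpha-oxoketene. The reactant `COC(=O)[C:2]1=[C:3](OC(C)C)[O:6][C:8](=[O:4])[C:9]1=[O:10]` is a five-membered ring of C2, C3, O6, C8 and C9, with O6 as the ring oxygen. Going round the ring, C2 is double-bonded to C3, C3 is single-bonded to O6, O6 to C8, C8 to C9, and C9 back to C2. C8 carries O4 and C9 carries O10, each by a drawn double bond to an oxygen outside the ring, so two carbonyl carbons stand side by side in the ring. C2 bears a methyl ester group and C3 bears an isopropoxy group, while C8 and C9 bear no substituent beyond their oxygens. O6 and C9 are the two ring neighbours of C8, so both bonds that break end at the same carbon. That carbon departs with O4 as `[C-:8]#[O+:4]`, carbon monoxide. C8-O4, drawn double in the reactant, is the triple bond of this product, which is drawn with a formal negative charge on C8 and a formal positive charge on O4. The other product, `COC(=O)[C:2]([C:3](OC(C)C)=[O:6])=[C:9]=[O:10]`, is an open chain, and one molecule has become two. In this chain O6-C3 rises to a double bond, and C3, still bearing its isopropoxy group, is now the carbonyl carbon of an isopropyl ester. C2-C3 drops to a single bond. C9-C2 rises to a double bond. C9-O10 is drawn double on both sides, and C2, C9 and O10 make up the ketene unit of the chain. C2 then carries two ester groups: the methyl ester it started with and the isopropyl ester built around C3. The methyl ester group itself is drawn the same on both sides of the reaction.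

At B3LYP-D3(BJ)/def2-SVP in the gas phase: electronic energies, counted from the minimum at the reactant end of the path; a bond's progress is the share made of its change in Wiberg bond order between the path's two ends. This step's barrier is 20.7 kcal/mol and its reaction energy +7.2 kcal/mol. The saddle point in numbers: O6-C8 2.06 Å (bond order 0.24) and C8-C9 2.05 Å (bond order 0.38). The 158 steps of its class, computed alike, have a median of 69% for how far the two breaking bonds have come at the saddle point, and eight of ten lie between 65% and 74%; here it is 65% on the mean: this step lies at the lower edge of that span, within a point of its end. Cut in two at their median reaction energy, +18.8 kcal/mol, these steps part so: the less uphill half has its saddle points at a median of 67%, the other half at 72%: in this class the bonds have come less far at the saddle points of the less uphill steps; this step is of the less uphill half. Three classes computed alike, in the order of their median reaction energies, each with that median and with the median of how far the bonds have come at its saddle points: 120 steps of the kind an epoxidation of an alkene by a peracid (the Prilezhaev reaction): -52.6 kcal/mol, 28%; 614 steps of the kind a hetero-Diels-Alder reaction of a diene with a heterodienophile: -15.4 kcal/mol, 43%; this step's own class, 158 steps: +18.8 kcal/mol, 69%. Of every 100 steps of this step's class 78 have the bond in O6-C8's place further along at the saddle point, 0 the one in C8-C9's place, and in 22 the two are level or no call can be made; in this step O6-C8 is the further along. Within 5 points of the median of this step's class: there lie eight of ten or more of its steps, and so much a next step of the class has to allow for; less far the less uphill that next step is.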